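`O=[N+]([O-])c1ccc([C:3]2=[CH:1][CH2:2][S:10](=O)(=O)[CH2:9][CH:8]=[CH:6]2)cc1`

Sulfur S10 carries two oxygens and stands between two methylene carbons, C2 and C9, in the seven-membered ring of `O=[N+]([O-])c1ccc([C:3]2=[CH:1][CH2:2][S:10](=O)(=O)[CH2:9][CH:8]=[CH:6]2)cc1`. C2 is bonded to C1 and C9 to C8, and each of these carbons is one end of a ring double bond. The other ends are C3 and C6, which are bonded to each other. C3 also carries a benzene ring with a nitro group opposite the point of attachment.

The step as drawn is `O=[N+]([O-])c1ccc([C:3]2=[CH:1][CH2:2][S:10](=O)(=O)[CH2:9][CH:8]=[CH:6]2)cc1>>O=[N+]([O-])c1ccc(/[C:3]([CH:1]=[CH2:2])=[CH:6]/[CH:8]=[CH2:9])cc1.O=[S:10]=O`. C2-S10 and C9-S10 break, and S10 leaves with both of its oxygens. In the carbon chain, C2-C1, C3-C6 and C8-C9 each rise to a double bond, while C1-C3 and C6-C8 each drop to a single bond. The step drawn here, read from left to right, is a cheletropic loss of sulfur dioxide from a 2,7-dihydrothiepine 1,1-dioxide to a hexa-1,3,5-triene whose middle double bond is cis along the chain.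

How high is the saddle point of this step, and what is its reaction energy? The level is B3LYP-D3(BJ)/def2-SVP in the gas phase and the energies are given in electronic energy, unless something else is named; a barrier is counted from the reactant at its lowest located minimum. The saddle point and the minima on both sides were optimised at B3LYP-D3(BJ)/def2-SVP, and each further level here is a single point on those geometries. The saddle point has a barrier in electronic energy above the reactant at its lowest located minimum at B3LYP-D3(BJ)/def2-SVP in the gas phase that comes to 20.2 kcal/mol. The step has a reaction energy of 12.8 kcal/mol in electronic energy between the separate, relaxed molecules of the two sides at B3LYP-D3(BJ)/def2-SVP in the gas phase.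

What does B3LYP/6-31G(d) give for the same structures? The saddle point has a barrier in electronic energy above the reactant at its lowest located minimum at B3LYP/6-31G(d)//B3LYP-D3(BJ)/def2-SVP in the gas phase that comes to 20.9 kcal/mol. The step has a reaction energy of 7.1 kcal/mol in electronic energy between the separate, relaxed molecules of the two sides at B3LYP/6-31G(d)//B3LYP-D3(BJ)/def2-SVP in the gas phase. As for the shift, in electronic energy in the gas phase, the change from B3LYP-D3(BJ)/def2-SVP to B3LYP/6-31G(d)//B3LYP-D3(BJ)/def2-SVP moves the barrier, counted from the reactant at its lowest located minimum, by 0.7 kcal/mol, which counts as about the same.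

What of B3LYP-D3(BJ)/def2-TZVP, with the functional of the geometry and another basis set? The calculation finds a barrier in electronic energy above the reactant at its lowest located minimum at B3LYP-D3(BJ)/def2-TZVP//B3LYP-D3(BJ)/def2-SVP in the gas phase that comes to 25.2 kcal/mol. For the two sides it has a reaction energy of 16.3 kcal/mol in electronic energy between the separate, relaxed molecules of the two sides at B3LYP-D3(BJ)/def2-TZVP//B3LYP-D3(BJ)/def2-SVP in the gas phase. As for the shift, in electronic energy in the gas phase, the change from B3LYP-D3(BJ)/def2-SVP to B3LYP-D3(BJ)/def2-TZVP//B3LYP-D3(BJ)/def2-SVP raises the barrier, counted from the reactant at its lowest located minimum, by 5.0 kcal/mol.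

The next question concerns another functional on the same structures: what does ωB97X-D/def2-SVP give? The saddle point has a barrier in electronic energy above the reactant at its lowest located minimum at ωB97X-D/def2-SVP//B3LYP-D3(BJ)/def2-SVP in the gas phase that comes to 30.9 kcal/mol. The step has a reaction energy of 16.7 kcal/mol in electronic energy between the separate, relaxed molecules of the two sides at ωB97X-D/def2-SVP//B3LYP-D3(BJ)/def2-SVP in the gas phase. In electronic energy in the gas phase, the change from B3LYP-D3(BJ)/def2-SVP to ωB97X-D/def2-SVP//B3LYP-D3(BJ)/def2-SVP raises the barrier, counted from the reactant at its lowest located minimum, by 10.7 kcal/mol.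

And with ωB97X-D/6-311+G(d,p), which keeps that functional and changes the basis set? The saddle point has a barrier in electronic energy above the reactant at its lowest located minimum at ωB97X-D/6-311+G(d,p)//B3LYP-D3(BJ)/def2-SVP in the gas phase that comes to 31.6 kcal/mol. The step has a reaction energy of 16.0 kcal/mol in electronic energy between the separate, relaxed molecules of the two sides at ωB97X-D/6-311+G(d,p)//B3LYP-D3(BJ)/def2-SVP in the gas phase. In electronic energy in the gas phase, the change from B3LYP-D3(BJ)/def2-SVP to ωB97X-D/6-311+G(d,p)//B3LYP-D3(BJ)/def2-SVP raises the barrier, counted from the reactant at its lowest located minimum, by 11.4 kcal/mol.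

One level remains: what does ωB97M-V/def2-TZVP give for this saddle point? The calculation finds a barrier in electronic energy above the reactant at its lowest located minimum at ωB97M-V/def2-TZVP//B3LYP-D3(BJ)/def2-SVP in the gas phase that comes to 37.3 kcal/mol. For the two sides it has a reaction energy of 20.8 kcal/mol in electronic energy between the separate, relaxed molecules of the two sides at ωB97M-V/def2-TZVP//B3LYP-D3(BJ)/def2-SVP in the gas phase. In electronic energy in the gas phase, the change from B3LYP-D3(BJ)/def2-SVP to ωB97M-V/def2-TZVP//B3LYP-D3(BJ)/def2-SVP raises the barrier, counted from the reactant at its lowest located minimum, by 17.1 kcal/mol.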